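Which bonds change in the step `C[CH:3]=[N+:9]=[N-:7].CC(=O)[C:6]#[CH:4]>>CC(=O)[C:6]1=[CH:4][N:7]=[N:9][C@H:3]1C`, and how high is its barrier?

The ring of reacting atoms at the saddle point holds five atoms, running C3, N9, N7, C4, C6 and back to C3, and every bond that changes lies in this ring. Three of these atoms come from the diazo compound `C[CH:3]=[N+:9]=[N-:7]`. C3 carries a methyl group and one hydrogen and is drawn with a double bond to N9; N9 bears the formal positive charge and is drawn with a double bond to N7; N7 bears the formal negative charge and stands at the end of the chain. The other two atoms come from the alkyne `[CH:4]#[C:6]C(C)=O`: C6 carries the acetyl group, C4 carries the terminal hydrogen, and a triple bond joins them. The chain offers two ends, C3 and N7, and the triple bond offers two carbons, C6 and C4. The product `CC(=O)[C:6]1=[CH:4][N:7]=[N:9][C@H:3]1C` tells which meets which: C3 is bonded to C6, the carbon with the acetyl group, and N7 is bonded to C4, the carbon with the hydrogen. So C3-C6 forms and N7-C4 forms in the same step. C3-N9 drops to a single bond, and C6-C4 drops to a double bond. The product is a five-membered ring as drawn, with formal charges on neither nitrogen. C3 is now a saturated ring carbon holding the methyl group and one hydrogen, and it is a stereocentre as drawn. What remains is the height of the barrier of this step.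

Energies are electronic, at B3LYP-D3(BJ)/def2-SVP; the barrier is counted from the complex of the two partners; each number in a solvent rests on single points at the gas-phase geometries and is set against the gas phase; 0.5 kcal/mol or less counts as about the same. The calculation gives a barrier of 12.1 kcal/mol in the gas phase for this step. In acetonitrile the conductor-like model raises the barrier by 0.2 kcal/mol and SMD raises it by 0.1 kcal/mol: both count as about the same as in the gas phase. In toluene the conductor-like model raises the barrier by 0.1 kcal/mol and SMD raises it by 0.1 kcal/mol: both count as about the same as in the gas phase. Between the two solvents in the conductor-like model the barrier differs by 0.1 kcal/mol, which counts as about the same. C4 keeps its hydrogen and C6 keeps its acetyl group from reactant to product. Charges are IAO charges. The labelled atoms are C3, N9 and N7 of the diazo chain and C4 and C6 of the alkyne; at them C3-C6 and N7-C4 form, C3-N9 drops to a single bond, C6-C4 drops to a double bond, and N9-N7 is drawn double on both sides of the arrow. Signs aside, the labelled atoms bear 0.21 e less charge at the transition state than at the reactant end of the path. Of every 100 steps computed alike whose labelled atoms bear over 0.10 e less charge, signs aside, at the transition state, acetonitrile in the conductor-like model lowers the barrier in 31, leaves it about the same in 36 and raises it in 33: this step is one of the 36 with about the same barrier; in SMD acetonitrile leaves this step's barrier about the same.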